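`C[N+:8](C)([O-:3])[CH2:1]/[CH:9]=[CH:7]/c1ccc(C#N)cc1>>C[N:8](C)[O:3][C@@H:7](c1ccc(C#N)cc1)[CH:9]=[CH2:1]`

`C[N+:8](C)([O-:3])[CH2:1]/[CH:9]=[CH:7]/c1cccc(Cl)c1>>C[N:8](C)[O:3][C@H:7](c1cccc(Cl)c1)[CH:9]=[CH2:1]`

One class holds both reactions shown: taken from left to right as drawn, either one is a [2,3]-Meisenheimer rearrangement of an allylic amine oxide.

In the 4-cyanophenyl member and the 3-chlorophenyl member alike, the left-hand side is an amine oxide: N8 carries two methyl groups, O3 and the methylene carbon C1, with a formal positive charge on N8 and a formal negative charge on O3. From C1 the allylic chain runs through C9 to C7, and a double bond joins C9 and C7. The right-hand side of each reaction is uncharged, with O3 bonded to C7 and a vinyl group on C7. In both reactions C7-O3 forms, a bond absent from the left-hand side, and C1-N8 breaks. C9-C1 rises to a double bond and C7-C9 drops to a single bond, which makes C1 the terminal methylene of the vinyl group. C7, an alkene carbon on the left-hand side, is a saturated carbon bearing one hydrogen on the right-hand side. The one group that is changed is the aryl group on C7: a 4-cyanophenyl group in the 4-cyanophenyl member, a 3-chlorophenyl group in the 3-chlorophenyl member. On each side this group sits directly on C7, an atom whose bonds change. Within the ring, the cyano group stands para to the carbon bonded to C7 and the chlorine atom stands meta to it, both away from the atoms whose bonds change.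

The same structures, those optimised at B3LYP-D3(BJ)/def2-SVP, are used at both levels; the four reaction energies are electronic energies, computed for the gas phase; a difference of 1.0 kcal/mol or less is too close to call; above that, the lower reaction energy is the more negative or less positive one; one definition serves both members: right-hand side less left-hand side, taken between the reactant and the product, each at its lowest located minimum. At B3LYP/def2-SVP the reaction energy of the 4-cyanophenyl member is -12.1 kcal/mol and that of the 3-chlorophenyl member -13.7 kcal/mol; the two differ by 1.6 kcal/mol, with the 3-chlorophenyl member the lower. The 4-cyanophenyl member's reaction energy at B3LYP-D3(BJ)/def2-SVP amounts to -11.5 kcal/mol, the 3-chlorophenyl member's to -12.5 kcal/mol; with a difference of 1.0 kcal/mol no lower member is named. On paper, the 3-chlorophenyl member's reaction forwards and the 4-cyanophenyl member's backwards add up to an exchange, whose energy is the 3-chlorophenyl member's reaction energy less the 4-cyanophenyl member's. The shifts from B3LYP/def2-SVP to B3LYP-D3(BJ)/def2-SVP are +0.6 kcal/mol (the 4-cyanophenyl member) and +1.2 kcal/mol (the 3-chlorophenyl member); the difference reads -1.6 kcal/mol at B3LYP/def2-SVP and -1.0 kcal/mol at B3LYP-D3(BJ)/def2-SVP and so changes by 0.6 kcal/mol. Within the class (128 counted pairs from 81 reactions), one reaction energy shifts by 2.2 kcal/mol and a pair's difference by 0.6 kcal/mol (median sizes); in eight pairs out of ten the difference changes by 1.2 kcal/mol at most; a lower member is named at B3LYP/def2-SVP in 86 pairs; at B3LYP-D3(BJ)/def2-SVP that member stays lower in 72, gives way in none, and the call is too close in 14; this pair is one of the pairs counted for the class. Looking ahead to the next pair of this class, the difference at B3LYP/def2-SVP serves as the estimate at B3LYP-D3(BJ)/def2-SVP, to within 1.2 kcal/mol eight times out of ten; the ranking is kept in 72 of 86 ranked pairs; a difference changes by 0.6 kcal/mol in the median, a reaction energy on its own shifts by 2.2 kcal/mol: at least twice as much; agreement between the two settings is counted; the accuracy of either level is a separate matter. For this pair the rule is off by 0.6 kcal/mol, a miss within the 1.2 kcal/mol that covers eight pairs in ten; and a ranking is possible at B3LYP/def2-SVP (the 3-chlorophenyl member lower) but not at B3LYP-D3(BJ)/def2-SVP.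

How often such an estimate holds was counted on some computed cases of the class; for further cases it may hold less often.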